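Start with the drawn structures. In `C/[CH:3]=[C:2](\N)[C:4](O)=[O:6]` the acid carbon C4 hangs on C2, C2 also carries the amino group, and C3 carries a methyl group and a hydrogen. The carbonyl oxygen O6 has to reach across to C3, so a ring of four atoms closes, giving `C[CH:3]1[O:6][C:4](O)=[C:2]1N`. C3-O6 forms, C2-C3 drops to a single bond, C4-C2 rises to a double bond, and C4-O6 drops to a single bond. The second compound, `C/[C:3](O)=[C:2](\N)[C:4](O)=[O:6]`, has a hydroxy group on C3 where the hydrogen stood. The change sits directly on an atom that gains a bond.

From the structures alone, the forecaster reasoned that the lone pair of the hydroxy oxygen would push electron density toward C2 and leave C3 partly positive. The incoming O6 should then find a more willing carbon. The forecaster argued that two oxygens on one carbon would support each other already at the transition state, and that an electronegative group should make C3 easier to bend out of plane. Against this, it thought that an internal contact between the hydroxy group and O6 might anchor the reactant. The forecaster judged these costs to be the lesser item, and it expected the hydroxy compound to have the easier climb.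

How high are the two climbs? For what comes next, energies are given in electronic energy at ωB97M-V/def2-TZVP//B3LYP-D3(BJ)/def2-SVP in the gas phase, unless something else is named, and a barrier is counted from the minimum at the reactant end of the path. The calculation finds that the barrier in electronic energy above the minimum at the reactant end of the path at ωB97M-V/def2-TZVP//B3LYP-D3(BJ)/def2-SVP in the gas phase of the hydroxy member lies 6.9 kcal/mol below that of the hydrogen member. On the order of the two barriers: the blind forecast that the hydroxy member would have the lower barrier holds: the barrier in electronic energy above the minimum at the reactant end of the path at ωB97M-V/def2-TZVP//B3LYP-D3(BJ)/def2-SVP in the gas phase for the hydroxy member, 55.3 kcal/mol, is lower than that for the hydrogen member, 62.2 kcal/mol. On the size of the gap: the blind forecast of 3.0 kcal/mol for the gap by which the hydroxy member would lie below the other, both barriers taken in electronic energy above the minimum at the reactant end of the path at ωB97M-V/def2-TZVP//B3LYP-D3(BJ)/def2-SVP in the gas phase, came out 3.9 kcal/mol too small.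

Where does each ring closure end? The calculation finds that the reaction energy in electronic energy between the minima at the two ends of the path at ωB97M-V/def2-TZVP//B3LYP-D3(BJ)/def2-SVP in the gas phase for the hydrogen member, 44.2 kcal/mol, is lower than that for the hydroxy member, 46.4 kcal/mol.

Now to the two transition states, and to the bond that lands on the changed carbon. A word on the yardstick: the bond orders are of Wiberg's kind, in the IAO basis, at B3LYP-D3(BJ)/def2-SVP. For the new bond the calculation gives that the share of its change in bond order that C3-O6 has made at the transition state of the hydroxy member, 38%, is smaller than that at the transition state of the hydrogen member, 58%. As for the position along the path, the transition state of the hydrogen member is central, and the transition state of the hydroxy member is early.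

How does the progress of the new bond go with the barrier in these two compounds?

In this pair the lower barrier in electronic energy above the minimum at the reactant end of the path at ωB97M-V/def2-TZVP//B3LYP-D3(BJ)/def2-SVP in the gas phase goes with the smaller share of its change in bond order that C3-O6 has made at the transition state.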